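As drawn in `C[C:3]1=[CH:4][C@H:10]2[CH2:1][CH2:7][C@@H:8]1[C:6](C#N)=[C:2]2C#N>>C[c:3]1[cH:4][cH:10][c:2](C#N)[c:6](C#N)[cH:8]1.[CH2:1]=[CH2:7]`, a methyl group sits on C3, next to C8, and cyano groups sit on C2 and C6, with C2 next to C10 and C6 next to C8. C4, next to C10, carries one hydrogen. The reactant has C10 and C8 as its two end carbons, each with one hydrogen, and three links run between them. One link is C4 and C3, joined by a double bond; another is C2 and C6, also joined by a double bond; the remaining link is the pair of methylene carbons C1 and C7, joined by a single bond. In the reaction the methylene pair leaves: C10-C1 breaks and C8-C7 breaks. C7-C1 rises to a double bond, and the pair departs as ethene. The other product is a benzene ring in which C10 and C8 each bear one hydrogen and no link to C1 or C7. C10-C4, C10-C2, C3-C8 and C8-C6 gain double-bond character in that ring, while C4-C3 and C6-C2 lose double-bond character.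

A card (the numbers of one class's reactions, counted together) of this reaction's class rests on 34 reactions that we have computed ourselves; each is, as drawn, a retro-Diels-Alder loss of an alkene from a bicyclooctadiene to an arene; without exception they start from a bicyclooctadiene with cyano groups on both carbons of one double bond and a group on the other double bond. At ωB97M-V/def2-TZVP//B3LYP-D3(BJ)/def2-SVP in the gas phase, all energies are electronic; a barrier counts from the minimum at the reactant end of the path. The card's barriers: median 36.8 kcal/mol; eight in ten from 36.2 kcal/mol to 37.2 kcal/mol. Estimating each member by the median of all the others gives a mean absolute error of 0.4 kcal/mol, and 100% of the members come out within two kcal/mol. For this reaction the estimate, the median of the other members, is 36.8 kcal/mol. The calculation on this reaction itself puts the barrier at 36.9 kcal/mol. The range of eight in ten of the card's barriers has this one inside it. Estimate and calculation lie 0.1 kcal/mol apart, the estimate too low; on the mean the card errs by 0.4 kcal/mol, so this miss is the smaller. The two breaking bonds go by length on the card: the shorter of each reaction with the shorter ones, the longer with the longer; at the saddle point, the shorter breaking bond (C8-C7 here) spans 2.08 Å to 2.11 Å over the card's middle eight tenths, is estimated at 2.10 Å and calculated at 2.10 Å; the longer breaking bond (C10-C1 here) spans 2.12 Å to 2.16 Å over the card's middle eight tenths, is estimated at 2.13 Å and calculated at 2.13 Å.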